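`C[C:2]#[N+:9][O-:8].CN(c1ccccc1)[C:4]#[N:6]`

The bonds to make are C2-N6 and O8-C4, and this is the reaction that makes them: `C[C:2]#[N+:9][O-:8].CN(c1ccccc1)[C:4]#[N:6]>>CN(c1ccccc1)[c:4]1[o:8][n:9][c:2](C)[n:6]1`. As drawn, from left to right, this step is a 1,3-dipolar cycloaddition of a nitrile oxide to a nitrile.

The nitrile oxide is `C[C:2]#[N+:9][O-:8]`, a chain of C2, N9 and O8 with a methyl group on C2. As drawn, C2 is triple-bonded to N9 and N9 is singly bonded to O8. N9 carries a formal positive charge and O8 a formal negative charge. The other molecule is `CN(c1ccccc1)[C:4]#[N:6]`. Its reacting part is the cyano group, with C4 triple-bonded to N6. C4 is attached to an amine nitrogen, and that nitrogen also bears a methyl group and a phenyl ring. N6 is the end of the molecule and carries nothing beyond its bond to C4. Of the five reacting atoms, C2, N9 and O8 come from the nitrile oxide, and C4 and N6 come from the cyano group. None of the five carries a hydrogen.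

C2 of the nitrile oxide joins N6 of the cyano group, so C2-N6 forms. O8 joins C4, and O8-C4 forms in the same step. These are the two new bonds, and no bond is lost outright in the drawing. C2-N9 drops from a triple bond to a double bond, and N6-C4 drops from a triple bond to a double bond as well. At the saddle point the reacting atoms form a ring of five atoms. The product, `C[c:2]1[n:9][o:8][c:4](N(C)c2ccccc2)[n:6]1`, holds one new ring of five atoms, with the methyl group on C2 and the amine nitrogen on C4, and it carries no formal charges.

Both barriers count from the separated molecules, at B3LYP-D3(BJ)/def2-SVP in the gas phase, with geometries and harmonic frequencies of that level; in this class two molecules meet at the saddle point. Added here is the change in zero-point energy, the energy that a molecule's vibrations keep even at absolute zero. In electronic energy 8.6 kcal/mol, with zero-point energy 9.5 kcal/mol: this reaction's correction comes to +0.9 kcal/mol. Four in five of 56 counted reactions of the class show a correction from +0.4 kcal/mol to +1.2 kcal/mol, median +0.7 kcal/mol. Adding 0.7 kcal/mol to the electronic barrier of each of these reactions gave the one with zero-point energy to within 0.5 kcal/mol in at least four cases in five: the margin to keep. 8.6 kcal/mol plus 0.7 kcal/mol makes 9.3 kcal/mol; computed: 9.5 kcal/mol; the gap, 0.2 kcal/mol, lies inside the margin.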